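`C[C:2](C)=[N+:5](C#N)[O-:7]`

The forecaster thought first of a ring closure: O7 would swing toward C2 and close a small ring. Let us put the structures on the board before we follow that thought. The reactant is `C[C:2](C)=[N+:5](C#N)[O-:7]`, with two methyl groups on C2, a cyano group on N5, a formal positive charge on N5 and a formal negative charge on O7. The product is `C[C:2]1(C)[O:7][N:5]1C#N`, in which C2, O7 and N5 make a three-membered ring. The C2-O7 bond forms, and C2-N5 drops to a single bond.

Now the reasoning toward the barrier. The forecaster reasoned that the reactant is a stabilised, delocalised, charge-separated system and that the product ring would carry a weak bond between nitrogen and oxygen. The forecaster judged that the transition state should pay both for the lost delocalisation and for the onset of the small ring. The two methyl groups were expected to matter little for the climb. The forecaster thought the cyano group would pull density from N5 and should bring the climb down only slightly. From all this the forecaster expected a costly step.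

Then the look of the saddle point. The forecaster assumed that the step would cost energy or come out near even. The forecaster inferred that the transition state should look like the product, with the distance between carbon and oxygen expected to be well on its way toward the ring bond.

We turn to the geometry that the calculation delivers. The reacting atoms form a ring of three atoms at the saddle point, and the optimised structure has a single imaginary frequency of 608i cm-1. The distance we care about is the new one: we find C2-O7 measuring 2.03 Å at the transition state, against C2-O7 measuring 1.41 Å at the product end of the path. On that distance, the blind forecast of 1.85 Å for C2-O7 at the transition state was 0.18 Å too short.

For the energies we need a convention: the level is ωB97M-V/def2-TZVP//B3LYP-D3(BJ)/def2-SVP in the gas phase and the energies are given in electronic energy, unless something else is named; a barrier is counted from the minimum at the reactant end of the path. Between the ends of the path the computed result is a -4.5 kcal/mol reaction energy in electronic energy between the minima at the two ends of the path at ωB97M-V/def2-TZVP//B3LYP-D3(BJ)/def2-SVP in the gas phase. At this level the step runs downhill, against the forecaster's guess that it would cost energy or come out near even. For the climb we look across the functionals, and with the saddle point and the minima on both sides kept as optimised at B3LYP-D3(BJ)/def2-SVP, the barrier in electronic energy above the minimum at the reactant end of the path in the gas phase comes to 41.3 kcal/mol at B3LYP-D3(BJ)/def2-SVP, 41.7 kcal/mol at M06-2X/def2-TZVP and 39.1 kcal/mol at ωB97M-V/def2-TZVP. The blind forecast of 33.0 kcal/mol for the barrier in electronic energy above the minimum at the reactant end of the path at ωB97M-V/def2-TZVP//B3LYP-D3(BJ)/def2-SVP in the gas phase was 6.1 kcal/mol too low.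

What remains is how far the bonds have come at the top. A word on definitions: the charges are IAO charges and the bond orders are of Wiberg's kind, in the IAO basis, at B3LYP-D3(BJ)/def2-SVP. At the saddle point we read C2-O7 with a bond order of 0.42 at the transition state, C2-N5 with a bond order of 1.23 and N5-O7 with a bond order of 0.98. Set against the whole change of the new bond, C2-O7 has made 13% of its change in bond order. As for where the saddle point lies along the path, the blind forecast that the transition state would be late does not hold: the transition state is early.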